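`CC(=O)/[CH:1]=[N+:5](\C)[CH2-:8].CN(C)[CH:4]=[CH2:6]`

Which bonds have to be made and broken between C1, C6, C8 and C4? You can read them off the drawing: `CC(=O)/[CH:1]=[N+:5](\C)[CH2-:8].CN(C)[CH:4]=[CH2:6]>>CC(=O)[C@@H:1]1[N:5](C)[CH2:8][C@H:4](N(C)C)[CH2:6]1`. As drawn, from left to right, this step is a 1,3-dipolar cycloaddition of an azomethine ylide to an alkene. Take the dipole, `[CH2-:8]/[N+:5](C)=[CH:1]/C(C)=O`, and ask what sits on its three atoms. C1 carries one hydrogen and an acetyl group, N5 carries a methyl group and the formal positive charge, and C8 is a methylene end with the formal negative charge. Now look at the alkene, `[CH2:6]=[CH:4]N(C)C`. C4 carries one hydrogen and a dimethylamino group, and C6 is a methylene end. What has to happen to these atoms? C1-C6 forms, C8-C4 forms, and C6-C4 and C1-N5 each drop to a single bond; you break no bond outright. Where do you end up? In `CC(=O)[C@H:1]1[CH2:6][C@@H:4](N(C)C)[CH2:8][N:5]1C` you have a five-membered ring of C1, C6, C4, C8 and N5, with both formal charges gone. C1 and C4 are stereocentres there, each drawn with its configuration. The barriers told here are electronic energies, all at B3LYP-D3(BJ)/def2-SVP; a barrier is counted from the separated molecules; the structures are the gas-phase ones throughout, and a solvent model is laid on them in single-point calculations. This step has a barrier of 7.0 kcal/mol in the gas phase and one of 8.9 kcal/mol in a conductor-like polarizable continuum model of toluene, a shift of +1.9 kcal/mol with the change of medium. In the class as counted, 168 steps, eight of ten shifts lie from +0.9 kcal/mol to +1.9 kcal/mol, around a median of +1.3 kcal/mol; this step, itself counted, lies at the upper edge of that span. For a further step that belongs to this class, the barrier in the gas phase plus 1.3 kcal/mol serves as the estimate of the one in the conductor-like model of toluene, in most cases within 0.6 kcal/mol (so far does the span reach from its median); the margin speaks of the shift alone and leaves open whether the continuum model is right. On the present step 7.0 kcal/mol plus 1.3 kcal/mol comes out at 8.3 kcal/mol; the barrier computed in the conductor-like model of toluene is 8.9 kcal/mol, a distance of 0.6 kcal/mol, inside the margin; the barrier in the gas phase, left as it is, lies 1.9 kcal/mol from the value computed in the conductor-like model of toluene.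

How often such an estimate holds was counted on some computed cases of the class; for further cases it may hold less often.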